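Start at the reactant end of the path, with two small molecules and every bond still as drawn on the left of the arrow: `O=C(C(F)(F)F)[C:9]#[N+:4][S-:3].c1coc([CH:6]=[O:2])n1>>O=C(C(F)(F)F)[C:9]1=[N:4][S:3][O:2][C@@H:6]1c1ncco1`.

The first partner is an open chain. S3 stands at the end of it with a formal negative charge, N4 next to it carries the formal positive charge, and N4 is joined to C9 by a triple bond. C9 in turn holds a carbonyl group that bears a trifluoromethyl group. The second partner is a five-membered ring with one oxygen and one nitrogen in it. On the ring carbon between those two hangs an aldehyde group, with C6 double-bonded to O2.

Now read across the arrow. Two bonds form, C9-C6 and S3-O2. C6-O2 drops to a single bond, and C9-N4 is drawn as a double bond on the right. Both formal charges are gone from the drawing. The molecule on the right holds a second five-membered ring, with sulfur, oxygen and nitrogen in it, joined to the first ring by a single bond. C6 now carries four different groups, and the drawing gives it one definite handedness. The carbonyl group with its trifluoromethyl group stays as drawn, still on C9.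

As drawn, from left to right, this step is a 1,3-dipolar cycloaddition of a nitrile sulfide to a carbonyl group. This way round is computed here as a rival to the other one; whether partners of these two kinds take it in an experiment is not said here.

What a synthetic chemist wants from the calculation is plain enough: the height of the climb and what the step gives back.

Unless something else is named, an energy here is an electronic energy at B3LYP-D3(BJ)/def2-SVP in the gas phase, and a barrier is counted from the complex of the two partners. The bond orders are of Wiberg's kind, in the IAO basis.

The atoms to watch are the pairs C9 with C6 and S3 with O2. At 4% of the stretch of the path in which the bonds change the electronic energy at B3LYP-D3(BJ)/def2-SVP in the gas phase is 8.7 kcal/mol above the complex of the two partners, with C9-C6 at 2.52 Å (bond order 0.06), S3-O2 at 2.84 Å (0.04).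

Where does the transition state lie? The transition state comes at 51% of the stretch of the path in which the bonds change.

How high does it stand? The calculation finds an 18.7 kcal/mol barrier in electronic energy above the complex of the two partners at B3LYP-D3(BJ)/def2-SVP in the gas phase. Beside it stands an 18.0 kcal/mol barrier in electronic energy above the complex of the two partners at ωB97M-V/def2-TZVP//B3LYP-D3(BJ)/def2-SVP in the gas phase.

And how far have the bond changes come at that point? Judged by how far the bond changes have come at the transition state, 39% on average (under 40% early, over 60% late), the transition state is early; the per cent of the stretch says where it lies on the way, which is another measure. The path has a single stage.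

Beyond the transition state, the same four atoms, C9, C6, S3 and O2, are the ones to read again. At 74% of the stretch of the path in which the bonds change the electronic energy at B3LYP-D3(BJ)/def2-SVP in the gas phase is 10.5 kcal/mol above the complex of the two partners, with C9-C6 at 1.66 Å (bond order 0.81), S3-O2 at 2.21 Å (0.59).

The point at 74% of that stretch is not the path's end: its energy stands 23.7 kcal/mol above the minimum at the product end of the path. The step has a reaction energy of -13.2 kcal/mol in electronic energy between the minima at the two ends of the path at B3LYP-D3(BJ)/def2-SVP in the gas phase. With the geometries unchanged, a better level, ωB97M-V/def2-TZVP, gives this step a reaction energy of -30.7 kcal/mol.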